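`COC(=O)[C:1]1=[CH:8][C@H:7]2[CH2:3][CH2:6][C@@H:5]1[C:2](C#N)=[C:4]2C#N`

The ester group sits on C1 and a cyano group on each of C2 and C4, while C5 and C7, the two bridgeheads, carry one hydrogen apiece. C5 has C1 and C2 as ring neighbours, both substituted; C7 has C4, with its cyano group, and C8, which bears a hydrogen. The step as drawn: `COC(=O)[C:1]1=[CH:8][C@H:7]2[CH2:3][CH2:6][C@@H:5]1[C:2](C#N)=[C:4]2C#N>>COC(=O)[c:1]1[cH:8][cH:7][c:4](C#N)[c:2](C#N)[cH:5]1.[CH2:3]=[CH2:6]`. As drawn, from left to right, this step is a retro-Diels-Alder loss of an alkene from a bicyclooctadiene to an arene.

The reactant is a bicycle: three two-carbon bridges join C5 and C7. One bridge is the double bond C8-C1, one is the double bond C2-C4, and the remaining one is C6-C3, two methylene groups with a single bond between them. C5 and C7 are stereocentres as drawn, and the drawn products have none.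

Two bonds break, C7-C3 and C5-C6, each between a bridgehead and a methylene carbon. That takes the saturated bridge off in one piece of carbon framework, and C6-C3 rises to a double bond: the fragment is ethene, the second product. No bond forms between atoms that were apart as drawn. C3 and C6 stay joined, and the carbons C1, C8, C7, C4, C2 and C5 keep their sequence around the ring. Each of C5 and C7 gives up a carbon neighbour and keeps its hydrogen. C7-C8, C7-C4, C1-C5 and C5-C2 gain double-bond character, and C8-C1 and C2-C4, drawn double in the reactant, become bonds of the new benzene ring, which bears the ester group and two cyano groups on adjacent carbons.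

Counted from the reactant at its lowest located minimum: electronic energies, gas phase, geometries from B3LYP-D3(BJ)/def2-SVP throughout. -2.7 kcal/mol: by so much this step's barrier moves from B3LYP-D3(BJ)/def2-SVP, 30.4 kcal/mol, to B3LYP-D3(BJ)/def2-TZVP, 27.7 kcal/mol. The 112 steps of its class computed alike show -2.5 kcal/mol in the median for that change, eight of ten between -2.8 kcal/mol and -2.1 kcal/mol: this step lies inside that span. What to allow for on a next step of this class computed alike: 0.4 kcal/mol around the barrier at B3LYP-D3(BJ)/def2-SVP with the class's median added, as in eight of ten or more of these steps. For this step too the sum came within the allowance: 27.9 kcal/mol, 0.2 kcal/mol from its barrier at B3LYP-D3(BJ)/def2-TZVP; without the median added the miss is 2.7 kcal/mol; this step is one of the 112 steps counted. On the same geometries the more reliable ωB97M-V/def2-TZVP gives this step a barrier of 36.3 kcal/mol.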